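`[H]/N=[C:4](\[O:8][CH:5]=C)[NH2:6]`

The ring of four atoms in which the bonds change, C4, O8, C5 and N6 at the saddle point, belongs to this reaction: `[H]/N=[C:4](\[O:8][CH:5]=C)[NH2:6]>>N=[C:4]=[O:8].C=[CH:5][NH2:6]`. The steps of one class all share one pattern of changing bonds between the same elements; in this step a carbon-nitrogen bond forms, a carbon-nitrogen bond breaks, a carbon-oxygen bond breaks and a carbon-oxygen single bond becomes a double bond; the members are steps that start from one molecule, taken from two public data sets and computed anew. The class takes in which changing bonds share an atom and leaves out all else in a structure; in size the members go up to 10 non-hydrogen atoms. The reactant `[H]/N=[C:4](/[NH2:6])[O:8][CH:5]=C` is an isourea that carries a vinyl group on oxygen. C4 is its central carbon: it bears an imino nitrogen by a double bond, and the amino nitrogen N6 and O8 by single bonds. O8 links C4 to C5, the inner carbon of the vinyl group, and C5 bears one hydrogen and a double bond to a terminal methylene carbon. N6 carries two hydrogens. N6 and C5 share no bond in the reactant; they are linked through C4 and O8. The amino nitrogen changes its carbon partner: C4-N6 breaks and N6-C5 forms. C5-O8 breaks, and C4-O8 rises to a double bond. Two molecules result. In isocyanic acid `N=[C:4]=[O:8]`, C4 now bears two double bonds, one to O8 and one to the imino nitrogen. In vinylamine `C=[CH:5][NH2:6]`, C5 bears N6 as its amino group. Both barriers count from the minimum at the reactant end of the path, at B3LYP-D3(BJ)/def2-SVP in the gas phase, with geometries and harmonic frequencies of that level; in this class one molecule passes through the saddle point. At absolute zero the vibrations still hold energy, the zero-point energy; its change up to the saddle point corrects the electronic barrier. This step's barrier: 57.3 kcal/mol in electronic energy, 55.8 kcal/mol with zero-point energy; the correction is -1.5 kcal/mol. Among 123 steps of this class the correction runs from -2.9 kcal/mol to -1.2 kcal/mol in four cases of five, with -1.9 kcal/mol as its median; the step told here lies inside that range. A margin of 1.0 kcal/mol around the electronic barrier less 1.9 kcal/mol took in at least four in five of these steps: keep it for a further step. Here: 55.4 kcal/mol with the median correction, 55.8 kcal/mol by the calculation: 0.4 kcal/mol apart, inside the margin.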